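Two bonds have to be made in `[Cl:3][C:4][Cl:8].[CH:6]#[CH:9]>>[Cl:3][C@@:4]1([Cl:8])[CH:6]=[CH:9]1`: C4-C6 and C4-C9. The step drawn here, read from left to right, is an addition of a singlet carbene to an alkyne (a cyclopropene forms). On the left stand two small molecules. One is dichlorocarbene, `[Cl:3][C:4][Cl:8]`, a single carbon C4 carrying two chlorine atoms and drawn with only those two bonds. The other is acetylene, `[CH:6]#[CH:9]`, the plain alkyne, with one hydrogen on each of C6 and C9 and a triple bond between them. On the right stands one molecule, `[Cl:3][C:4]1([Cl:8])[CH:6]=[CH:9]1`, a dichlorocyclopropene: a three-membered carbon ring. Both new bonds start from the same atom, C4, and end on the two alkyne carbons, one each, which turns C4 from a carbon with two bonds into one with four. No bond has to be broken outright as drawn; what goes is one of the three links between C6 and C9, which stands as a double bond on the product side. Geometries, harmonic frequencies and energies are all computed at B3LYP-D3(BJ)/def2-SVP in the gas phase; each reaction energy is the difference between the separate, relaxed molecules of the two sides: what the product side has, less what the reactant side has; in this class two molecules become one. The correction of this step is +4.1 kcal/mol: its reaction energy is -69.8 kcal/mol in electronic energy and -65.7 kcal/mol with zero-point energy. Joining two molecules into one turns part of their free motion into vibrations; each vibration holds zero-point energy even at absolute zero, and the product side carries more of that energy. Leaving the class aside and counting all 22,029 computed steps in which two molecules become one, none larger than 28 non-hydrogen atoms, the median of the corrections is +4.5 kcal/mol and four in five fall between +3.4 kcal/mol and +5.6 kcal/mol; where no class is known, add 4.5 kcal/mol to the electronic reaction energy and keep a margin of 1.1 kcal/mol. That count is mostly of cycloadditions, though, and a whole class of any kind can lie outside its margin. Narrowed to this class (239 counted steps) the median correction is +3.7 kcal/mol and four in five fall between +3.4 kcal/mol and +3.9 kcal/mol; the step told here stands over that range. The reaction energy with zero-point energy of a further step of this class is estimated by its electronic reaction energy plus 3.7 kcal/mol, the margin being 0.3 kcal/mol, as far as that range reaches from the median; both margins are on the correction between the two kinds of energy, neither on the level's own error. For this step the coarser estimate is -65.3 kcal/mol, the computed value -65.7 kcal/mol: 0.4 kcal/mol away, inside the coarser rule's margin of 1.1 kcal/mol. With the class known, -69.8 kcal/mol plus 3.7 kcal/mol comes to -66.1 kcal/mol, which leaves 0.4 kcal/mol to the computed -65.7 kcal/mol, outside the class's margin of 0.3 kcal/mol; here the two rules come equally near.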